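The forecaster reasoned from its first look at `C/[CH:5]=[S+:6]/[O-:7].CC(=O)O[C:1]1=[CH:2]CCCC1>>CC(=O)O[C@@:1]12CCCC[C@@H:2]1[O:7][S:6][C@H:5]2C` that O7 would be the electron-rich end of the dipole. The step drawn here, read from left to right, is a 1,3-dipolar cycloaddition of a sulfine (a thiocarbonyl oxide) to an alkene. The group on the reacting carbon of the ring sits under the dipole's middle atom, and the ring that holds the reacting double bond points away from that atom. Partner A is `C/[CH:5]=[S+:6]/[O-:7]`, which bears C5, S6 and O7, and partner B is `CC(=O)O[C:1]1=[CH:2]CCCC1`, which bears C1 and C2.

What can be read off the drawing? C5 carries a methyl group and one hydrogen and is double-bonded to S6, and S6 carries O7. C1 carries the ester oxygen and is double-bonded to C2, and both stand in a six-membered ring. Two bonds form, C5-C1 and O7-C2. C5-S6 and C1-C2 each drop to a single bond, and the product holds a new five-membered ring of C1, C2, O7, S6 and C5.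

What could the structures alone say of the two forming bonds? The forecaster reasoned that O7 bonding to C2 would leave positive character on C1. The forecaster argued that the ester oxygen on C1 could donate into that charge. O7-C2 should then run ahead, and C5-C1 should trail at the carbon that would become quaternary. The forecaster pictured O7-C2 as already short at the transition state and C5-C1 as still long.

And how high should the barrier be? The forecaster thought that the sulfine should be an unremarkable dipole and the alkene only moderately activated. The forecaster reasoned that creating a fully substituted C1 would add to the cost. It reasoned too that two molecules becoming one would inflate the free energy of activation through lost entropy. The forecaster concluded with one figure for that barrier. Where on the path should the transition state stand? The forecaster judged that partly formed bonds and a mild release of energy would put it in the central region.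

What must be settled now is how many saddle points lie between the two sides. In the calculation, the path has a single stage.

How far apart are the reacting atoms at that saddle point? The optimised structure has a C5-C1 distance of 2.19 Å at the transition state. The forecast of 2.45 Å for C5-C1 was 0.26 Å too long. At the oxygen end of the dipole, the same structure shows an O7-C2 distance of 2.19 Å. The forecast of 2.00 Å for O7-C2 was 0.19 Å too short. What yardstick do these distances need? The finished ring supplies it, with a C5-C1 distance of 1.55 Å at the product end of the path and an O7-C2 distance of 1.42 Å.

Geometry is one question and cost is another. Barriers are counted from the separated molecules; unless something else is named they are given in free energy (low modes after Grimme, 1 atm), in the gas phase, at PBE0-D3(BJ)/def2-TZVP//B3LYP-D3(BJ)/def2-SVP. How is the electronic cost shared between the partners and their contact? The 14.2 kcal/mol of electronic energy to distort partner A, the 12.0 kcal/mol of electronic energy to distort partner B and the electronic interaction energy of -17.1 kcal/mol between them add up to the barrier of 9.1 kcal/mol in electronic energy above the separated molecules at B3LYP-D3(BJ)/def2-SVP in the gas phase. Turning to free energy, the calculation reports a 32.4 kcal/mol barrier in free energy (low modes after Grimme, 1 atm) above the separated molecules at PBE0-D3(BJ)/def2-TZVP//B3LYP-D3(BJ)/def2-SVP in the gas phase. The blind forecast of 27.0 kcal/mol for the barrier in free energy (low modes after Grimme, 1 atm) above the separated molecules at PBE0-D3(BJ)/def2-TZVP//B3LYP-D3(BJ)/def2-SVP in the gas phase was 5.4 kcal/mol too low. And what lies at the far end of the path? The step closes with a -13.8 kcal/mol reaction energy in free energy (low modes after Grimme, 1 atm) between the separate, relaxed molecules of the two sides at PBE0-D3(BJ)/def2-TZVP//B3LYP-D3(BJ)/def2-SVP in the gas phase.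

Two further questions concern electrons and bonds. The charges are IAO charges and the bond orders are of Wiberg's kind, in the IAO basis, at B3LYP-D3(BJ)/def2-SVP. Has charge passed between the partners by the saddle point? Partner B has given up 0.11 e of charge at the transition state, and partner A has taken up 0.11 e of charge at the transition state. What do the frontier orbitals say about the two possible pairings? The gap from the HOMO of partner A to the LUMO of partner B at B3LYP-D3(BJ)/def2-SVP, 6.7 eV, is larger than the gap from the HOMO of partner B to the LUMO of partner A at B3LYP-D3(BJ)/def2-SVP, 4.5 eV.

What has happened to the bonds themselves? The forming pair stands at C5-C1 with a bond order of 0.39 at the transition state and O7-C2 with a bond order of 0.31. Among the bonds present from the start, the transition state has C5-S6 with a bond order of 1.29, C1-C2 with a bond order of 1.44 and S6-O7 with a bond order of 1.14.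

How far along the way does that put the forming pair? C5-C1 has covered 40% of the way to its product bond order, and O7-C2 has covered 32% of the way to its product bond order. The forecast that O7-C2 would run ahead does not hold: by this measure C5-C1 leads. On average the two forming bonds stand at 36% of their change in bond order. Their balance is expressed by a synchronicity of 0.89 at the transition state. The blind forecast that the transition state would be central does not hold: this is an early transition state.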